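A: Start with what is drawn. The reactant is `[H]/N=C/[C:5](N)([C:9]#C)[C-:4]=[NH2+:1]`. C5 is a carbon with four substituents: an amino group, an imine arm, the ethynyl carbon C9, and C4. C4 carries a formal negative charge and is drawn with a double bond to N1, which bears two hydrogens and a formal positive charge.

B: And the product?

A: `[H]/N=C/[C:5](N)=[C:4](/[C:9]#C)[NH2:1]`. The ethynyl group now sits on C4. N1 is a plain amino nitrogen, and both formal charges are gone.

B: So the alkynyl carbon moves to the neighbouring atom. List the bonds.

A: C4-C9 forms. C5-C9 breaks. C4-N1 drops to a single bond, and C4-C5 rises to a double bond. C4, C5 and C9 make up a ring of three atoms at the transition state.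

B: Then my questions. How high is the barrier? Where on the path does the transition state lie? Do the two bonds to C9 change as one event, or in sequence?

A: Conventions come before any number: barriers are counted from the minimum at the reactant end of the path; unless something else is named they are given in electronic energy, in the gas phase, at B3LYP-D3(BJ)/def2-SVP. Also, the bond orders are of Wiberg's kind, in the IAO basis.

B: Pick a point on the climb. I want to see how C9 stands between its two carbon partners there.

A: The calculation gives a point on the way up: 27% into the stretch of the path in which the bonds change, the electronic energy at B3LYP-D3(BJ)/def2-SVP in the gas phase stands at 20.6 kcal/mol above the minimum at the reactant end of the path; C4-C9 is 1.86 Å long (bond order 0.32), C5-C9 is 1.54 Å long (0.84).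

B: Now the top. Where is it?

A: According to the calculation, the transition state comes at 44% of the stretch of the path in which the bonds change.

B: And its height?

A: The calculation gives a barrier in electronic energy above the minimum at the reactant end of the path at B3LYP-D3(BJ)/def2-SVP in the gas phase that comes to 24.2 kcal/mol. On the same geometry, the second method gives a barrier in electronic energy above the minimum at the reactant end of the path at ωB97M-V/def2-TZVP//B3LYP-D3(BJ)/def2-SVP in the gas phase that comes to 30.5 kcal/mol.

B: Now look beyond the top, at the same two distances from C9.

A: On the product side of the path the calculation shows this: 76% into the stretch of the path in which the bonds change, the electronic energy at B3LYP-D3(BJ)/def2-SVP in the gas phase stands at 13.5 kcal/mol above the minimum at the reactant end of the path; C4-C9 is 1.47 Å long (bond order 1.02), C5-C9 is 1.85 Å long (0.31).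

B: That leaves the question of sequence for the two bonds to C9.

A: The calculation settles it: along the path C4-C9 changes before C5-C9.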